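What sits at the reacting atoms? Read it off the reaction as drawn: `[CH:5]#[N+:3][CH2-:2].C/[CH:4]=[N:8]/c1ccccc1>>C[C@H:4]1[CH:5]=[N:3][CH2:2][N:8]1c1ccccc1`.

As drawn, from left to right, this step is a 1,3-dipolar cycloaddition of a nitrile ylide to an imine.

In the nitrile ylide, C5 is a terminal carbon carrying one hydrogen and a triple bond to N3. N3 bears the positive formal charge, and its other neighbour, C2, is a methylene end with the negative formal charge. In the imine, C4 carries a methyl group and one hydrogen, and N8 carries a phenyl group. Which bonds must change? Two bonds form: C5-C4 forms between the ylide's methine carbon and the imine carbon, and C2-N8 forms between the methylene end and the imine nitrogen. C4-N8 drops to a single bond. The triple bond of the ylide is drawn as a carbon-nitrogen double bond in the product. And what is new in `C[C@H:4]1[CH:5]=[N:3][CH2:2][N:8]1c1ccccc1`? It is a five-membered ring of three carbons and two nitrogens; C4 is now a stereocentre, and N8 carries three single bonds.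

B3LYP-D3(BJ)/def2-SVP, gas phase, for energies, geometries and harmonic frequencies alike; in this class two molecules meet at the saddle point, and both barriers count from the separated molecules. Zero-point energy is what a molecule's vibrations keep at absolute zero; a barrier takes in its change from starting point to saddle point. For this step the calculation gives 2.3 kcal/mol in electronic energy and 4.1 kcal/mol with zero-point energy: its correction is +1.8 kcal/mol. 30 steps counted for the class: a median correction of +1.7 kcal/mol, four in five between +1.3 kcal/mol and +2.0 kcal/mol; this step's correction lies inside that range. With 1.7 kcal/mol added, the electronic barrier met the barrier with zero-point energy within 0.4 kcal/mol in at least four of five counted steps; the same serves for a further step of the class. Here: 2.3 kcal/mol plus 1.7 kcal/mol makes 4.0 kcal/mol, against 4.1 kcal/mol computed: 0.1 kcal/mol apart, inside the margin.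

How often such an estimate holds was counted on some computed cases of the class; for further cases it may hold less often.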